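The bonds to be made and broken are read from the reaction as drawn, `C[C:2](C)=[CH:3][NH:8][C:7](C)(C)[CH3:9]>>C[C:2](C)(/[CH:3]=[NH+:8]\[C-:7](C)C)[CH3:9]`: C9-C2 forms and C7-C9 breaks. The bonds that change in this step: a carbon-carbon bond forms, a carbon-carbon bond breaks, a carbon-nitrogen single bond becomes a double bond and a carbon-carbon double bond becomes a single bond; the members of its class, steps that start from one molecule, drawn from a public data set and recomputed here, share this pattern. The sorting looks at the changing bonds and at which of them share an atom, at nothing beyond in the molecule; the members hold up to 9 non-hydrogen atoms.

What is the reactant? It is a neutral, open-chain enamine. C2 carries two methyl groups and a double bond to C3. C3 carries one hydrogen and N8, and N8 carries one hydrogen and C7. C7 is the quaternary carbon of a tert-butyl group: two methyl groups and the methyl carbon C9 stand on it.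

Where does the methyl carbon C9 stand at each end of the step? The chain C2, C3, N8, C7 links the two carbons between which it passes. In the reactant C9 stands on C7, at one end of that chain; in the product it stands on C2, at the other end.

What is new in the product? C2-C3 drops to a single bond, and the drawn double bond now joins C3 to N8. C2 bears three methyl groups and is the quaternary carbon of a new tert-butyl group on C3. N8 bears a formal positive charge. C7 bears a formal negative charge and two methyl groups.

Barriers from the minimum at the reactant end of the path, in electronic energy, in the gas phase, on geometries optimised at B3LYP-D3(BJ)/def2-SVP. This step's barrier reads 83.2 kcal/mol at B3LYP-D3(BJ)/def2-SVP and 91.4 kcal/mol at ωB97M-V/def2-TZVP, a move by +8.2 kcal/mol. Among the 38 steps of its class computed alike the median move is +5.1 kcal/mol; between +2.8 kcal/mol and +7.4 kcal/mol lie eight of ten: this step lies over the upper end of that span. The barrier at ωB97M-V/def2-TZVP of a next step computed alike is estimated by its barrier at B3LYP-D3(BJ)/def2-SVP with the class's median added, give or take 2.3 kcal/mol: eight of ten or more of the counted steps lay inside. On this step itself the barrier at B3LYP-D3(BJ)/def2-SVP lies 8.2 kcal/mol from the one at ωB97M-V/def2-TZVP; the median added brings it to 88.3 kcal/mol, 3.1 kcal/mol away: outside the allowance. This step belongs to the 38 steps counted.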